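In `c1cc(-c2cc[c:1]([N:7]=[N+:8]=[N-:9])[n:3]c2)ccn1>>c1cc(-c2cc[c:1]3[n:7][n:8][n:9][n:3]3c2)ccn1` the bond to be made is N3-N9. The step drawn here, read from left to right, is an azide-tetrazole ring closure. The drawing breaks no bond. The reactant consists of two pyridine rings joined by a single carbon-carbon bond, with an azide group on one of them. In the ring that bears the azide group, the ring nitrogen is N3, and its neighbour C1 carries the group through N7. The group is an open chain of three nitrogens, N7, N8 and N9, drawn with a formal positive charge on N8 and a formal negative charge on N9. The remaining ring neighbour of C1 carries one hydrogen, and so does the remaining ring neighbour of N3. The other pyridine ring stands on the carbon opposite C1, attached through its own carbon opposite its nitrogen. The new bond N3-N9 ties the terminal atom of the chain to the ring nitrogen, and C1-N7 gains double-bond character. The product has a five-membered ring of four nitrogens and one carbon, fused to a six-membered ring, and the two rings share one carbon and one nitrogen. As drawn, the product carries no formal charge on any atom. Each barrier stands above the reactant at its lowest located minimum; nothing was optimised in a solvent model: the gas-phase geometries are kept, and the energy in such a model is computed on them as they are; all barriers rest on electronic energies from B3LYP-D3(BJ)/def2-SVP. For this step the calculation gives a barrier of 20.9 kcal/mol in the gas phase and of 19.4 kcal/mol in a conductor-like polarizable continuum model of acetonitrile, and the shift is -1.5 kcal/mol. Taking the 414 counted steps of the class together, the same change of medium shifts the barrier by -1.2 kcal/mol in the median, and by -1.8 kcal/mol to -0.5 kcal/mol in eight of ten; this step belongs to those counted and lies within that span. Should a further step of the class come up, the estimate of the barrier in the conductor-like model of acetonitrile is the value in the gas phase less 1.2 kcal/mol; that estimate has a margin of 0.7 kcal/mol, the farthest that the span runs from its median; the margin takes up the spread of the shift: how near a continuum model comes to a real solvent is another matter; more than half of the median shift is margin here (0.7 kcal/mol of 1.2 kcal/mol): the direction carries to a further step, the size much less so. With this step's own numbers the rule reads 20.9 kcal/mol less 1.2 kcal/mol, or 19.7 kcal/mol, while the conductor-like model of acetonitrile gives 19.4 kcal/mol, so that 0.3 kcal/mol lies between the two, inside the margin; had nothing been taken off, 1.5 kcal/mol would lie between the two.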